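Let us start with what is drawn on the board. The reactant `N[c:6]1[nH]c[cH:8][c:2](=[O:5])[cH:7]1` is a six-membered ring holding one ring nitrogen. C6 carries the amino group and sits next to that ring nitrogen. C2 is the carbonyl carbon, with O5 on it, and it stands between C7 and C8. In the product `N[C:6]1([CH:7]=[C:2]=[O:5])NC=[CH:8]1` C6 bears four substituents: the amino group, the ring nitrogen, C8 and C7. The new ring has four members, and C7, C2 and O5 hang off it as a ketene chain. So C6-C8 forms and C2-C8 breaks. C8 leaves the carbonyl carbon and lands on the carbon with the amino group.

What would one expect from the structures alone? The forecaster reasoned that the reactant is a flat, delocalised ring, further stabilised by the push of both nitrogens into the carbonyl group. It reasoned that the product gives all this up, with a saturated C6, a contracted ring and a ketene as a costly group. The amino group might help a little at C6, but the forecaster thought that this could not make up for the loss. The barrier should therefore be very large, and the transition state was expected to be late, with C8 already handed over for the greater part. On the sequence, the forecaster pictured C8 leaning over to bond to C6 ahead of any release from C2, through a region like a fused bicycle. It expected the ketene to unfold only then, and the path would thus run in two stages through one transition state.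

Now we walk the path. Two conventions come before anything else: what follows is electronic energy at B3LYP-D3(BJ)/def2-SVP in the gas phase wherever nothing else is named, with each barrier counted from the minimum at the reactant end of the path, and charges are IAO charges and bond orders are Wiberg bond orders in the IAO basis.

We begin at the reactant end and look at the two distances from C8, one to C6 and one to C2. In the calculation, at 4% of the stretch of the path in which the bonds change the electronic energy at B3LYP-D3(BJ)/def2-SVP in the gas phase is 60.0 kcal/mol above the minimum at the reactant end of the path, with C6-C8 at 2.35 Å (bond order 0.02), C2-C8 at 1.56 Å (0.94).

Next we ask how high the top is. The path's own summit shows a barrier in electronic energy above the minimum at the reactant end of the path at B3LYP-D3(BJ)/def2-SVP in the gas phase that comes to 92.4 kcal/mol. A single-point check on the same geometries yields a barrier in electronic energy above the minimum at the reactant end of the path at ωB97M-V/def2-TZVP//B3LYP-D3(BJ)/def2-SVP in the gas phase that comes to 91.3 kcal/mol. As to the height, the blind forecast of 75.0 kcal/mol for the barrier in electronic energy above the minimum at the reactant end of the path at B3LYP-D3(BJ)/def2-SVP in the gas phase lies 17.4 kcal/mol under the calculated value.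

Where along the bond changes does that summit stand? The computed path says that the transition state lies at 44% of the stretch of the path in which the bonds change. The blind forecast that the transition state would be late does not hold: judged by how far the bond changes have come, the transition state is central.

Which of the two bonds at C8 has come how far? Here C6-C8 is half changed at 41% of the stretch of the path in which the bonds change, and C2-C8 is half changed at 55% of that stretch. On the sequence of the two: the blind forecast that C6-C8 would change before C2-C8 along the path has the numbers leaning in its favour: they put C6-C8 ahead, though not by enough on every measure for a firm call.

Does the path show a pause between the two events? The forecast that the path would run in two stages does not hold: the path has a single stage.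

Finally we go to the product end and look once again at C8 and its two partners, where the ketene chain is set free. There, at 99% of the stretch of the path in which the bonds change the electronic energy at B3LYP-D3(BJ)/def2-SVP in the gas phase is 73.8 kcal/mol above the minimum at the reactant end of the path, with C6-C8 at 1.57 Å (bond order 0.92), C2-C8 at 2.36 Å (0.10).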